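Start with the groups at the reacting atoms, as drawn: `C/[N:5]=[C:7](\C)[N:4]=[C:9](N)N>>C[N:5]1[C:9](N)(N)[N:4]=[C:7]1C`. A class means here the same pattern of bonds that form, break or change their order, between the same elements; its members are steps of two public data sets, computed anew. Reactant and product are isomers, one neutral molecule on each side, with no formal charge anywhere and nothing lost or gained. The reactant is an open chain with no ring in it. N5 carries a methyl group and is double-bonded to C7. C7 carries a second methyl group and has a single bond to N4. N4 sits between C7 and C9, with no hydrogen and no group of its own. It is double-bonded to C9. C9 ends the chain and carries two amino groups, each a plain nitrogen with two hydrogens. Read along the chain, the reacting atoms run N5, C7, N4, C9, and the two carbon-nitrogen double bonds, C7-N5 and C9-N4, are separated by the single bond C7-N4. The methyl groups and the amino groups stay attached as they are, and none of their bonds is among those that change. One bond forms: C9-N5, joining the two ends of that stretch. C9-N4 drops to a single bond. C7-N4 rises to a double bond. C7-N5 drops to a single bond. At the saddle point the reacting atoms form a ring of four atoms. What is new in the product is a four-membered ring, in which C9 bears both amino groups on four single bonds, N5 bears its methyl group and two ring bonds, and C7 keeps its methyl group and holds the one double bond of the ring, to N4. Geometries from B3LYP-D3(BJ)/def2-SVP; on them electronic energies in the gas phase, barriers from the minimum at the reactant end of the path. At B3LYP/def2-SVP this step's barrier is 39.2 kcal/mol, at B3LYP-D3(BJ)/def2-SVP 39.2 kcal/mol: a move by 0.0 kcal/mol. In its class, 33 steps computed alike, the same change comes to -0.2 kcal/mol in the median and to between -0.5 kcal/mol and +0.1 kcal/mol in eight of ten: this step lies inside that span. A small median move, -0.2 kcal/mol: what counts on a next step of this class computed alike is the allowance, 0.3 kcal/mol around the barrier at B3LYP/def2-SVP with the median added: it held in eight of ten or more of these steps. For this step the sum is 39.0 kcal/mol and the barrier at B3LYP-D3(BJ)/def2-SVP 39.2 kcal/mol: 0.2 kcal/mol apart, within the allowance; with nothing added the two barriers lie 0.0 kcal/mol apart; this step is itself among the 33 steps counted.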